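`C#C[C:7](C)([OH:6])[CH3:3].O=[C:8]=[O:9]`

The bonds to be made and broken, C3-C8 and O9-H6 on the one side, C3-C7 and H6-O6 on the other, stand in the labelled reaction `C#C[C:7](C)([OH:6])[CH3:3].O=[C:8]=[O:9]>>O=[C:8]([OH:9])[CH3:3].C#C[C:7](C)=[O:6]`. The bonds that change in this step: a carbon-carbon bond forms, a hydrogen-oxygen bond forms, a carbon-carbon bond breaks, a hydrogen-oxygen bond breaks, a carbon-oxygen single bond becomes a double bond and a carbon-oxygen double bond becomes a single bond; the members of its class, steps that start from two molecules, drawn from a public data set and recomputed here, share this pattern. The sorting looks at the changing bonds and at which of them share an atom, at nothing beyond in the molecules; the members hold up to 10 non-hydrogen atoms. One reactant, `C#C[C:7](C)([CH3:3])[OH:6]`, is a tertiary alcohol. Its carbinol carbon C7 bears no hydrogen: it carries the hydroxyl oxygen O6 with its hydrogen H6, the methyl carbon C3, a further methyl group and an ethynyl group. The other reactant, `O=[C:8]=[O:9]`, is carbon dioxide, in which C8 is double-bonded to O9 and to a further oxygen atom. C3-C7 breaks and C3-C8 forms, which passes the methyl group of C3 from C7 to C8. H6-O6 breaks and O9-H6 forms, which passes H6 from one oxygen to another. C7-O6 rises to a double bond, and C8-O9 drops to a single bond. At the saddle point the reacting atoms C3, C8, O9, H6, O6 and C7 form a ring of six atoms. In the products, C8 now bears a methyl group and a hydroxyl group in acetic acid, `CC(=O)O`, and C7 is the carbonyl carbon of the ketone `C#CC(C)=O`. On geometries from B3LYP-D3(BJ)/def2-SVP throughout: electronic energies in the gas phase, with barriers from the separated molecules. The barrier of this step: 73.0 kcal/mol at B3LYP/def2-SVP; 67.5 kcal/mol at B3LYP-D3(BJ)/def2-SVP; the move, -5.5 kcal/mol. In its class, 119 steps computed alike, the same change comes to -6.4 kcal/mol in the median and to between -8.1 kcal/mol and -5.0 kcal/mol in eight of ten: this step lies inside that span. The barrier at B3LYP-D3(BJ)/def2-SVP of a next step computed alike is estimated by its barrier at B3LYP/def2-SVP with the class's median added, give or take 1.7 kcal/mol: in the class itself that held for eight of ten or more of the steps. Taken as it is, this step's barrier at B3LYP/def2-SVP misses the one at B3LYP-D3(BJ)/def2-SVP by 5.5 kcal/mol; with the median added it reads 66.6 kcal/mol and misses by 0.9 kcal/mol: within the allowance. This step belongs to the 119 steps counted.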